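`CO[C:7]1=[C:2](OC)[C@H:3](OC(C)(C)C)[C:6]1=O`

The bonds at issue are C6-C3, C6-C7, C2-C3 and C7-C2, in the reaction `CO[C:7]1=[C:2](OC)[C@H:3](OC(C)(C)C)[C:6]1=O>>CO[C:7](/[C:2](OC)=[CH:3]/OC(C)(C)C)=[C:6]=O`. The step drawn here, read from left to right, is an electrocyclic ring opening of a cyclobutenone to a vinylketene.

The reactant, `CO[C:7]1=[C:2](OC)[C@H:3](OC(C)(C)C)[C:6]1=O`, is built on a ring of four carbon atoms, running C7, C2, C3, C6 and closing from C6 back to C7. C7 and C2 carry the ring's double bond, and each of them bears a methoxy group through its oxygen. C3 is the one saturated ring carbon: it holds a hydrogen and a tert-butoxy group, and it is a stereocentre as drawn. C6 is the carbonyl carbon, doubly bonded to its oxygen and singly bonded to its ring neighbours C7 and C3. The bond that has to go, C6-C3, therefore joins the carbonyl carbon to the carbon bearing the tert-butoxy group. C6-C3 breaks, and it is the one bond broken; no bond forms between atoms that were apart in the reactant. The other three bonds change in order: C6-C7 rises to a double bond, C2-C3 rises to a double bond, and C7-C2 drops to a single bond. The product, `CO[C:7](=[C:6]=O)/[C:2](=[CH:3]/OC(C)(C)C)OC`, is an open chain, and the stereocentre at C3 is gone. New in it is the ketene unit, in which C6 has double bonds to C7 and to its oxygen while C7 holds its methoxy group and a single bond to C2. New as well is the double bond C2-C3, with a methoxy group on C2 and a hydrogen and the tert-butoxy group on C3, drawn with the tert-butoxy oxygen trans to C7.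

Electronic energies in the gas phase, barriers from the reactant at its lowest located minimum; both levels on geometries from B3LYP-D3(BJ)/def2-SVP. -1.8 kcal/mol: by so much this step's barrier moves from B3LYP-D3(BJ)/def2-SVP, 24.7 kcal/mol, to B3LYP-D3(BJ)/def2-TZVP, 22.9 kcal/mol. The class's own record, 578 steps computed alike: a median move of -1.3 kcal/mol, eight of ten from -2.1 kcal/mol to -0.7 kcal/mol: this step lies inside that span. What to allow for on a next step of this class computed alike: 0.8 kcal/mol around the barrier at B3LYP-D3(BJ)/def2-SVP with the class's median added, as in eight of ten or more of these steps. On this step itself 24.7 kcal/mol with the median added gives 23.4 kcal/mol, 0.5 kcal/mol from the 22.9 kcal/mol at B3LYP-D3(BJ)/def2-TZVP: within that allowance.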